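A: On seeing `c1cc(C)c(c(O)c1)C(=O)Cc1c(cc(O)c(C)c1O)[CH:1]=[O:8].[OH:11][C:2](=O)[C@H]1[N:10]([C:7]2CCOC[CH:3]=2)CCC1>>O1C[C@H:3](/[C:7](CC1)=[N+:10]1/[C@@H](CCC1)[C:2](=O)[O-:11])[C@H:1]([OH:8])c1cc(c(c(c1CC(c1c(O)cccc1C)=O)O)C)O`, the forecaster thought of the carboxylic acid of the proline unit handing its proton to the aldehyde oxygen in a cyclic arrangement. The step is an addition of a proline enamine to an aldehyde.

B: What can we read off the drawing itself?

A: In the reactants C1 is the formyl carbon and O8 its oxygen, on a ring with two hydroxyl groups and a methyl group. C3 is doubly bonded to C7, and C7 bears N10 of the proline ring. C3 and C7 belong to the six-membered ring that holds the ring oxygen. H11 sits on O11 of the carboxylic acid.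

B: And what must change?

A: C1-C3 forms, O8-H11 forms and H11-O11 breaks. C7-C3 drops to a single bond, N10-C7 becomes a double bond and C1-O8 turns into a single bond. In the product N10 bears a formal positive charge and O11 a formal negative one.

B: What did the forecaster make of the proton?

A: The forecaster pictured C3 attacking C1 while H11 shifted from O11 to O8. It reasoned that separating charge would be costly. It reasoned that H11 would have to shift far enough to offset the growing charge on O8. It expected H11 to lie between O8 and O11 at the saddle point and a little closer to O11.

B: And the forming bond?

A: The forecaster thought the help of the acid proton would keep C1-C3 long at the transition state.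

B: Which reading of the partners went into the height of the barrier?

A: The forecaster judged that the ring on the aldehyde would lower its electrophilicity. It expected the enamine to be a reasonable nucleophile. The forecaster argued that contacts between the two molecules would offset the intrinsic barrier to a good extent. It expected the joining of two large molecules to carry an entropy penalty.

B: What does the calculation rest on?

A: The neural network potential OrbMol v2 produced both geometries and energies. Energies are gas-phase free energy (low modes after Grimme, at 298 K and 1 atm), measured from the isolated molecules, where nothing else is named.

B: Take the new carbon-carbon bond.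

A: The optimised structures give C1-C3 at 1.58 Å in the path's last minimum and C1-C3 at 1.95 Å in the transition state. The forecast of 2.03 Å for C1-C3 turned out 0.08 Å too long.

B: Now the proton on O11.

A: The computed geometries have H11-O11 at 0.98 Å at the start of the path and H11-O11 at 1.08 Å in the transition structure. The guess of 1.20 Å for H11-O11 ended up 0.12 Å too long.

B: What about the other side of that proton?

A: H11-O11 in the transition state, 1.08 Å, is shorter than O8-H11, 1.38 Å. The hydroxyl group on C1 in the product has an O8-H11 length of 0.99 Å in the path's last minimum.

B: Can we look past the lengths?

A: Wiberg bond orders stem from GFN2-xTB. Across the enamine unit and C1, the saddle point shows a bond order of 0.47 for C1-C3 at the saddle point, a bond order of 1.28 for C7-C3 and a bond order of 1.42 for N10-C7. At O8 it holds a bond order of 0.23 for O8-H11 and a bond order of 1.37 for C1-O8. At O11 it holds a bond order of 0.59 for H11-O11 and a bond order of 1.26 for O11-C2.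

B: What energy separates the two sides?

A: The step comes with a reaction energy of 9.6 kcal/mol between the separate, relaxed molecules of the two sides.

B: And the barrier?

A: The calculation finds a barrier that comes to 20.6 kcal/mol. The blind forecast of 18.0 kcal/mol for the barrier came out 2.6 kcal/mol too low. The path began from a single initial conformer. The potential was built to copy ωB97M-V in def2-TZVPD. To agree with DFT on steps of this kind, the energy of the saddle point was lowered by three tenths of a kcal/mol.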